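At the reactant end of the path every bond stands as drawn in the two reactants, an azide and a five-membered ring with one oxygen atom: `CS(=O)(=O)[N:8]=[N+:3]=[N-:5].C1C[CH:6]=[CH:1]O1>>CS(=O)(=O)[N:8]1[N:3]=[N:5][C@H:1]2OCC[C@@H:6]12`. As drawn, from left to right, this step is a 1,3-dipolar cycloaddition of an azide to an alkene.

The azide chain runs N8, N3, N5. N8 carries the methylsulfonyl group, whose sulfur holds two oxygen atoms and a methyl group, and N8 is double-bonded to N3. N3 bears a formal positive charge, and N5, the terminal atom of the chain, a formal negative one. In the ring, C1 and C6 share the double bond. C1 is joined to the ring oxygen and C6 to a methylene carbon, and a second methylene carbon closes the ring at the oxygen.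

The drawn product names the changes. Two bonds form, N8-C6 and N5-C1, and they close a new ring of five atoms: N8, N3, N5, C1 and C6. This ring shares its C6-C1 edge with the oxygen ring. C6-C1 drops to a single bond, and N8-N3 drops to a single bond as well.

Two conventions apply to all that comes next. What follows is electronic energy at B3LYP-D3(BJ)/def2-SVP in the gas phase, with each barrier counted from the complex of the two partners, wherever nothing else is named. The bond orders are of Wiberg's kind, in the IAO basis and the charges are IAO charges.

How far apart are N8 and C6, and N5 and C1, at the opening of the stretch in which the bonds change, and how high is the energy there? 2% into the stretch of the path in which the bonds change, the electronic energy at B3LYP-D3(BJ)/def2-SVP in the gas phase stands at 11.1 kcal/mol above the complex of the two partners; N8-C6 is 2.57 Å long (bond order 0.05), N5-C1 is 2.56 Å long (0.06).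

How high is the saddle point on this path? The climb comes out as a 19.1 kcal/mol barrier above the complex of the two partners, in electronic energy at B3LYP-D3(BJ)/def2-SVP in the gas phase. Beside it stands a 24.5 kcal/mol barrier above the complex of the two partners, in electronic energy at ωB97M-V/def2-TZVP//B3LYP-D3(BJ)/def2-SVP in the gas phase.

At that transition state the reacting atoms N8, N3, N5, C1 and C6 form a ring of five atoms. Where on the stretch does it lie? 40% of the stretch of the path in which the bonds change lies before the transition state.

Is this transition state early or late? Early or late is judged here by the bond orders: on average the two forming bonds have come 33% of their way at the transition state (early under 40%, late over 60%), which makes it early; the place on the way, in per cent of the stretch, is a second measure. The path runs in one stage.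

What do N8-C6 and N5-C1 look like on the far side of the saddle point? 50% into the stretch of the path in which the bonds change, the electronic energy at B3LYP-D3(BJ)/def2-SVP in the gas phase stands at 18.0 kcal/mol above the complex of the two partners; N8-C6 is 2.11 Å long (bond order 0.42), N5-C1 is 2.04 Å long (0.45). The point at 50% of that stretch is not the path's end: its energy stands 40.8 kcal/mol above the minimum at the product end of the path. The calculation gives a reaction energy that comes to -22.8 kcal/mol between the minima at the two ends of the path, in electronic energy at B3LYP-D3(BJ)/def2-SVP in the gas phase.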